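`Fc1cc(F)cc([C:6]2=[CH:3][CH2:2][CH2:9]2)c1>>Fc1cc(F)cc([C:6]([CH:3]=[CH2:2])=[CH2:9])c1`

`O=C(C(F)(F)F)[C:6]1=[CH:3][CH2:2][CH2:9]1>>O=C(C(F)(F)F)[C:6]([CH:3]=[CH2:2])=[CH2:9]`

The pair shown is made of two reactions of a single class: from left to right as drawn, an electrocyclic ring opening of a cyclobutene each time.

The single change between the two structures is the group on C6: the 3,5-difluorophenyl member carries a benzene ring bonded through one ring carbon, with fluorine on the two positions meta to that carbon, and the trifluoroacetyl member carries a carbonyl group bonded through its carbon, whose other substituent is a trifluoromethyl group. On the left-hand side of each reaction stands a four-membered carbon ring of C6, C3, C2 and C9, in which C3-C6 is the double bond. On the right-hand side stands an open chain of these four carbons, in the order C2, C3, C6, C9, with methylene ends at C2 and C9. C2-C9 breaks and the ring is gone. C2-C3 rises to a double bond, C6-C9 rises to a double bond, and C3-C6 drops to a single bond. On both sides the changed group sits on C6, an atom of C3-C6 and of C6-C9. C2, one end of the broken bond, stands two bonds from C6 on each side, and C9, the other end, one bond.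

The same structures, optimised at B3LYP-D3(BJ)/def2-SVP, are used for both kinds of energy, and the harmonic frequencies come from that level; lower means more negative or less positive, and a lower member is named only where the two differ by more than 1.0 kcal/mol; one definition serves both members: right-hand side less left-hand side, taken between the reactant and the product, each at its lowest located minimum; the reaction energies compared come from the single level B3LYP-D3(BJ)/def2-SVP, for the gas phase; each free energy is that of ideal gases at 1 atm and 298.15 K. The 3,5-difluorophenyl member's reaction energy in electronic energy amounts to -5.7 kcal/mol, the trifluoroacetyl member's to -4.3 kcal/mol; the two differ by 1.4 kcal/mol, with the 3,5-difluorophenyl member the lower. In free energy, -6.7 kcal/mol is computed as the reaction energy of the 3,5-difluorophenyl member, -4.9 kcal/mol as that of the trifluoroacetyl member: the 3,5-difluorophenyl member is lower in reaction energy by 1.8 kcal/mol. Run the trifluoroacetyl member's reaction forwards and the 3,5-difluorophenyl member's backwards, on paper: the energy of that exchange is the trifluoroacetyl member's reaction energy less the 3,5-difluorophenyl member's. The shifts from electronic energy to free energy are -1.0 kcal/mol (the 3,5-difluorophenyl member) and -0.6 kcal/mol (the trifluoroacetyl member); with its sign, the difference is +1.4 kcal/mol before and +1.8 kcal/mol after the change, 0.4 kcal/mol apart. For 177 pairs from 120 reactions of the class, 0.4 kcal/mol is the median size of a difference's change, 1.2 kcal/mol that of a reaction energy's shift; in eight pairs out of ten the change is 0.7 kcal/mol or less; a lower member is named in electronic energy in 114 pairs; in free energy that member stays lower in 108, gives way in none, and the call is too close in 6; this pair was itself counted. Looking ahead to the next pair of this class, the difference in electronic energy is kept as the estimate in free energy, with 0.7 kcal/mol either way covering eight cases out of ten; in 108 of the 114 ranked pairs the lower member stays the same; the 0.4 kcal/mol of a difference compares with 1.2 kcal/mol for a reaction energy on its own: at least double; the accuracy of the harmonic treatment is not what these counts test. Carried over unchanged, this pair's difference would be off by 0.4 kcal/mol, within the 0.7 kcal/mol allowed; and the 3,5-difluorophenyl member keeps the lower reaction energy from electronic energy to free energy.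

How often such an estimate holds was counted on some computed cases of the class; for further cases it may hold less often.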